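Student: How high is the barrier of this step, when one saddle point seems to carry several numbers?

Tutor: Start with what is drawn: `CC[S@:6]([CH2:8][CH3:9])=[N:4]C(=O)c1ccc(Cl)cc1>>[CH2:9]=[CH2:8].CC[S:6][NH:4]C(=O)c1ccc(Cl)cc1`. On the left, S6 carries two ethyl groups and a double bond to N4, and N4 carries the carbonyl of a chlorobenzoyl group. C8 is the methylene on S6, and C9 is the methyl end next to it, holding H9. To reach the right side, H9-N4 forms, H9-C9 breaks, C8-S6 breaks, and C9-C8 rises to a double bond. S6 keeps its other ethyl group.

As drawn, from left to right, this step is a syn elimination of a sulfilimine over five centres, the nitrogen taking the beta hydrogen, giving an alkene and a sulfenamide.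

From these structures one would expect N4 to act as an internal base toward H9. The forecaster reasoned that the acyl group pulls electron density from N4, which should make it a weaker base and raise the barrier. It also reasoned that H9 would be an ordinary hydrogen, and it expected no activation at C9. For the overall energy, the forecaster pictured a strong carbon-sulfur bond traded for the pi bond of ethylene, and it pictured the sulfur-nitrogen pi bond traded for a nitrogen-hydrogen bond. It thought that conjugation with the carbonyl should help the product. The forecaster still reasoned that the new bonds, which it mistook for weak ones although the nitrogen-hydrogen bond is strong, would fail to repay the lost carbon-sulfur and carbon-hydrogen bonds, so the step should cost energy overall.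

We need a convention: unless something else is named, barriers are counted from the reactant at its lowest located minimum and given in electronic energy, in the gas phase, at ωB97M-V/def2-TZVP//B3LYP-D3(BJ)/def2-SVP. On that footing, the calculation gives a 36.4 kcal/mol barrier above the reactant at its lowest located minimum, in electronic energy at ωB97M-V/def2-TZVP//B3LYP-D3(BJ)/def2-SVP in the gas phase. On the height of this climb, the blind forecast of 30.0 kcal/mol for the barrier in electronic energy above the reactant at its lowest located minimum at ωB97M-V/def2-TZVP//B3LYP-D3(BJ)/def2-SVP in the gas phase turned out 6.4 kcal/mol too low.

Now walk through the kinds of energy, keeping the same saddle point throughout. The next entry is a 32.4 kcal/mol barrier above the reactant at its lowest located minimum, in electronic energy with zero-point energy at ωB97M-V/def2-TZVP//B3LYP-D3(BJ)/def2-SVP in the gas phase. Thermal terms then bring a 32.3 kcal/mol barrier above the reactant at its lowest located minimum, in enthalpy at ωB97M-V/def2-TZVP//B3LYP-D3(BJ)/def2-SVP in the gas phase.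

The free energy of activation is the Gibbs free energy of the saddle point minus that of the reactant, at one temperature and one standard state.

The same saddle point has a 32.3 kcal/mol barrier above the reactant at its lowest located minimum, in free energy (harmonic, 1 atm) at ωB97M-V/def2-TZVP//B3LYP-D3(BJ)/def2-SVP in the gas phase. The treatment of the low modes leaves us with a 32.5 kcal/mol barrier above the reactant at its lowest located minimum, in free energy (low modes after Grimme, 1 atm) at ωB97M-V/def2-TZVP//B3LYP-D3(BJ)/def2-SVP in the gas phase. The standard state comes next, with a 32.3 kcal/mol barrier above the reactant at its lowest located minimum, in free energy (harmonic, 1 M) at ωB97M-V/def2-TZVP//B3LYP-D3(BJ)/def2-SVP in the gas phase. Its counterpart for the low modes is a 32.5 kcal/mol barrier above the reactant at its lowest located minimum, in free energy (low modes after Grimme, 1 M) at ωB97M-V/def2-TZVP//B3LYP-D3(BJ)/def2-SVP in the gas phase.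

Finally, where does the step lead? The path ends with a reaction energy of 2.8 kcal/mol between the minima at the two ends of the path, in electronic energy at ωB97M-V/def2-TZVP//B3LYP-D3(BJ)/def2-SVP in the gas phase. It also carries a reaction energy of -2.8 kcal/mol between the minima at the two ends of the path, in electronic energy at B3LYP-D3(BJ)/def2-SVP in the gas phase. The products show a reaction energy of 6.6 kcal/mol between the separate, relaxed molecules of the two sides, in electronic energy at ωB97M-V/def2-TZVP//B3LYP-D3(BJ)/def2-SVP in the gas phase. The blind forecast of 8.0 kcal/mol for the reaction energy in electronic energy between the separate, relaxed molecules of the two sides at ωB97M-V/def2-TZVP//B3LYP-D3(BJ)/def2-SVP in the gas phase turned out 1.4 kcal/mol too high, which counts as a hit.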